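Notes to self on this step. What the forecaster could see: the structures, the bonds that change, the level and the medium. What it could not see: any number of the calculation.

The reaction as drawn is `O=C[C:9]#[N+:1][S-:6].CS[CH:3]=[CH2:8]>>CS[C@@H:3]1[C:9](C=O)=[N:1][S:6][CH2:8]1`. As drawn, from left to right, this step is a 1,3-dipolar cycloaddition of a nitrile sulfide to an alkene. Partner A is `O=C[C:9]#[N+:1][S-:6]`, which bears N1, S6 and C9, and partner B is `[CH2:8]=[CH:3]SC`, which bears C3 and C8.

Reading the drawing: in partner A, C9 carries the formyl group and a triple bond to N1, and N1 carries S6. N1 has a formal positive charge and S6 a formal negative charge. In partner B, C3 carries the methylthio group and a double bond to C8, a methylene end. C9-C3 forms and S6-C8 forms, and C3-C8 drops to a single bond. The drawn product holds a ring of five members, with a carbon-nitrogen double bond in it and the formyl group still in place.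

The forecaster reasoned that the formyl group would draw electron density out of the dipole and lower its empty orbital. It expected the methylthio group on C3 to raise the filled orbital of the alkene. The forecaster concluded that the main flow of electrons would run from alkene to dipole. It assumed small distortion costs for a reactive dipole of this kind. The forecaster expected an easy climb from that pairing and guessed a figure for the barrier. It reasoned that an easy climb and a large energy release on ring closure should make the transition state early. Both forming bonds should then still be long at that point. The forecaster guessed a figure for each. It expected S6-C8 to be the longer of the two at the transition state, since the sulfur-carbon bond would end up much longer in the product.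

Now the calculation. Along the path the bonds change in one stage, and the saddle point carries a single imaginary frequency of 354i cm-1. Of the stretching of the two forming bonds in the imaginary mode, C9-C3 makes up 80%.

The optimised structure has C9-C3 at 2.19 Å at the transition state. The forecast of 2.25 Å for C9-C3 came out 0.06 Å too long, which counts as a hit. The ring then has C9-C3 at 1.52 Å at the product end of the path.

On the sulfur side, the saddle point shows S6-C8 at 2.83 Å at the transition state. The forecast of 2.45 Å for S6-C8 came out 0.38 Å too short. Then comes S6-C8 at 1.85 Å at the product end of the path.

For how far the bonds have come, the bond orders are of Wiberg's kind, in the IAO basis and the charges are IAO charges, at B3LYP-D3(BJ)/def2-SVP. The two forming bonds show a bond order of 0.29 for C9-C3 at the transition state and a bond order of 0.23 for S6-C8. The bonds of the old framework show a bond order of 2.06 for C9-N1 and a bond order of 1.64 for C3-C8. How far along is the saddle point? C9-C3 has covered 29% of the way to its product bond order, and S6-C8 has covered 24% of the way to its product bond order. On average the two forming bonds stand at 26% of their change in bond order. The calculation also records a synchronicity of 0.90 at the transition state. The blind forecast that the transition state would be early holds: this is an early transition state.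

Turning to charge, partner B has given up 0.06 e of charge at the transition state, and partner A has taken up 0.06 e of charge at the transition state.

For the energies, the level is ωB97X-D/def2-TZVP//B3LYP-D3(BJ)/def2-SVP in the gas phase and the energies are given in electronic energy, unless something else is named; a barrier is counted from the separated molecules. In the frontier orbitals, the gap from the HOMO of partner B to the LUMO of partner A at B3LYP-D3(BJ)/def2-SVP, 2.7 eV, is smaller than the gap from the HOMO of partner A to the LUMO of partner B at B3LYP-D3(BJ)/def2-SVP, 6.9 eV. Distortion comes at a price: the electronic distortion energy of partner A at B3LYP-D3(BJ)/def2-SVP in the gas phase, 15.0 kcal/mol, is larger than that of partner B, 4.1 kcal/mol. Set against it stands an electronic interaction energy of -19.1 kcal/mol between the two distorted partners at the transition state at B3LYP-D3(BJ)/def2-SVP in the gas phase. The step as a whole brings a -54.8 kcal/mol reaction energy in electronic energy between the separate, relaxed molecules of the two sides at ωB97X-D/def2-TZVP//B3LYP-D3(BJ)/def2-SVP in the gas phase.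

A cross-check with a second method gives a barrier in electronic energy above the separated molecules at M06-2X/def2-TZVP//B3LYP-D3(BJ)/def2-SVP in the gas phase that comes to 6.8 kcal/mol. The main figure is a barrier in electronic energy above the separated molecules at ωB97X-D/def2-TZVP//B3LYP-D3(BJ)/def2-SVP in the gas phase that comes to 8.1 kcal/mol. The blind forecast of 9.0 kcal/mol for the barrier in electronic energy above the separated molecules at ωB97X-D/def2-TZVP//B3LYP-D3(BJ)/def2-SVP in the gas phase came out 0.9 kcal/mol too high, which counts as a hit.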